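Two new bonds have to be made here, and you can pick out their atoms by the labels in this scheme: `c1ccc([N+:6](=[CH2:9])[O-:4])cc1.COC[C:3]#[N:8]>>COC[C:3]1=[N:8][CH2:9][N:6](c2ccccc2)[O:4]1`. As drawn, from left to right, this step is a 1,3-dipolar cycloaddition of a nitrone to a nitrile.

Which bonds, then? C9-N8 forms, and O4-C3 forms. Nothing in the drawing breaks outright, but three bonds that are already there take part as well, and we will come to them.

Start with the nitrone on the left. What does it hold? Its central nitrogen, N6, carries a phenyl ring, a double bond to the methylene carbon C9 and a single bond to the oxygen O4. N6 is drawn with a formal plus charge and O4 with a formal minus charge. C9, N6 and O4 make a chain of three atoms, and the new bonds are made at its two ends, C9 and O4.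

Now the partner. What is it? A nitrile: C3 is joined by a triple bond to N8, and on its other side to a methylene group that carries a methoxy group. N8 bears nothing else.

Which end goes to which atom? The methylene carbon C9 bonds to the nitrile nitrogen N8, and the oxygen O4 bonds to the nitrile carbon C3.

And the old bonds? C9-N6 drops to a single bond, and N8-C3 drops to a double bond. N6-O4 is drawn as a single bond on both sides.

What is new in the product is a ring containing C3, N8, C9, N6 and O4. C3 bears the methoxymethyl chain, and N6 bears the phenyl ring and no formal charge.

B3LYP-D3(BJ)/def2-SVP, gas phase, for energies, geometries and harmonic frequencies alike; in this class two molecules meet at the saddle point, and both barriers count from the separated molecules. Vibrations keep half a quantum each even at absolute zero: the zero-point energy; its change on the way to the saddle point goes into the barrier. This reaction's barrier: 4.3 kcal/mol in electronic energy, 5.9 kcal/mol with zero-point energy; the correction is +1.6 kcal/mol. 49 reactions counted for the class: a median correction of +1.5 kcal/mol, four in five between +1.1 kcal/mol and +1.7 kcal/mol. For a further reaction of the class: its electronic barrier plus 1.5 kcal/mol, margin 0.4 kcal/mol: enough in at least four of five counted reactions. 4.3 kcal/mol plus 1.5 kcal/mol makes 5.8 kcal/mol; computed: 5.9 kcal/mol; the gap, 0.1 kcal/mol, lies inside the margin.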